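A forecaster working blind had the drawn structures and the list of bonds that change. It had no energy, no distance and no bond order. The reaction as drawn is `[O-][N+](=O)c1c(nc(=O)n(c1)[C@@H]1O[C@@H]([C@@H](O)C1)CO)/[NH+:6]=[C:3](\C)c1ccc(F)cc1.[c:8]1([nH:10][cH:5][cH:4][cH:2]1)C.c1ccc(cc1)OP(=O)(Oc1ccccc1)[O-]>>c1c(c(nc(=O)n1[C@H]1C[C@H](O)[C@@H](CO)O1)[NH:6][C@:3](c1ccc(cc1)F)([C@H:2]1[CH:4]=[CH:5][NH+:10]=[C:8]1C)C)[N+]([O-])=O.c1ccccc1OP(Oc1ccccc1)(=O)[O-]`. What happens here is an addition of an indole or pyrrole to an iminium ion, with a phosphate beside both.

Start with what the drawing shows. In the substrate, C3 carries a methyl group and a fluorophenyl ring, and a double bond joins it to N6. N6 bears a hydrogen and the positive charge, along with a ring that has a nitro group on it. In the pyrrole, C8 carries the methyl group and sits between C2 and N10. The diphenyl phosphate stands unchanged on both sides of the arrow. One bond forms, C3-C2. In the product, C3-N6 and C2-C8 are single bonds, C8-N10 is a double bond with the positive charge on N10, C5-C4 is a double bond, and C2 keeps its hydrogen.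

The forecaster reasoned that the ring would attack the protonated ketimine at C3. It expected the position at C2 to be less nucleophilic than the free alpha position. The forecaster argued that the ring's aromatic stabilisation would be lost with no proton leaving C2. In the forecaster's view, the phosphate should pull the acidic proton on N6 towards itself and weaken the electrophile. It also expected the electron-poor ring on N6 to keep C3 quite electrophilic. The forecaster thought the phosphate could stabilise the charge on the pyrrole ring. From these points the forecaster inferred a figure for the barrier. The forecaster reasoned that the transition state would be fairly late, and it inferred a figure for the C3-C2 distance from that.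

Now for the calculation. Both energies and geometries were taken from a neural network potential, OrbMol v2. For the energies, counting starts at the reactant-side minimum, with gas-phase electronic energy, unless said otherwise; in that minimum the molecules form a single complex.

How high is the step? The calculation shows a barrier of 12.8 kcal/mol. The blind forecast of 18.0 kcal/mol for the barrier turned out 5.2 kcal/mol too high. The step comes with a 0.5 kcal/mol reaction energy, from one end of the path to the other, with the products still together as an ion pair. A single starting conformer stands behind the barrier.

Next come the bonds at the saddle point. The bond orders are of Wiberg's kind, by GFN2-xTB. The new bond appears there as C3-C2 with a bond order of 0.30 at the saddle point. Beside it stand C3-N6 with a bond order of 1.31 and C2-C8 with a bond order of 1.27. Out in the ring, the same structure has C8-N10 with a bond order of 1.39 and C5-C4 with a bond order of 1.65.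

That leaves the distance. The optimised structures show a C3-C2 separation of 1.58 Å at the path's product end, and C3-C2 measuring 2.24 Å at the saddle. The forecast of 2.05 Å for C3-C2 proved 0.19 Å too short. The potential approximates ωB97M-V with def2-TZVPD. The energy of the saddle point was raised by four tenths of a kcal/mol, a shift fitted to DFT on like steps.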